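For the step `O=[C:2]1C(O)(O)O[CH2:5]1.[CH2:6]=[CH2:8]>>O=[C:2]1C(O)(O)O[CH2:5][CH2:6][CH2:8]1`, which bonds change, how far is its barrier corrected, and what margin does a further step of the same sort need? The ring of atoms in which the bonds change holds C2, C5, C6 and C8: at the saddle point these reacting atoms form a ring of four atoms. In this step two carbon-carbon bonds form, a carbon-carbon bond breaks and a carbon-carbon double bond becomes a single bond; the steps of its class, steps that start from two molecules, taken from a public data set and computed anew, all share this pattern of bonds between the same elements. The class takes in which changing bonds share an atom and leaves out all else in a structure; in size the members go up to 10 non-hydrogen atoms. The reactant `O=[C:2]1[CH2:5]OC1(O)O` is a four-membered ring of three carbons and one oxygen. C2 is a carbonyl carbon: it bears a double-bonded oxygen and has two ring neighbours, C5 and a carbon that carries two hydroxyl groups and is bound to the ring oxygen. C5 is a methylene carbon, bonded to the ring oxygen and to C2. The partner `[CH2:6]=[CH2:8]` is ethene, whose two methylene ends, C6 and C8, are joined by a double bond. The ring bond C5-C2 breaks. The new bond C5-C6 forms at the methylene carbon of the ring, and the new bond C8-C2 forms at the carbonyl carbon. C8-C6 drops to a single bond. The product `O=[C:2]1[CH2:8][CH2:6][CH2:5]OC1(O)O` has a six-membered ring of five carbons and one oxygen. In it, C5 bears the ring oxygen, C6 and two hydrogens; C6 and C8 are methylene carbons; and C2 bears its carbonyl oxygen, C8 and the carbon with the two hydroxyl groups. The two barriers told here count from the separated molecules; in this class two molecules meet at the saddle point; all at B3LYP-D3(BJ)/def2-SVP, geometries and harmonic frequencies too, as ideal gases at 298.15 K and 1 atm each. Zero-point energy, thermal enthalpy and entropy all change on the way up; the first two changes, and minus the temperature times the third, make the electronic barrier a free energy of activation. The electronic barrier of this step, 45.0 kcal/mol, becomes 58.4 kcal/mol in free energy: the correction amounts to +13.4 kcal/mol. At the saddle point the two partners travel and tumble as one body; the free motion that is lost shows in the entropy term, +12.8 kcal/mol by itself. The class is counted over 186 steps: their median correction is +13.8 kcal/mol, and four in five of them fall between +12.2 kcal/mol and +15.2 kcal/mol; the step told here lies inside that range. With only the electronic barrier of a further step in hand: add 13.8 kcal/mol, keep 1.6 kcal/mol as margin; at least four of five counted steps lay inside. The rule's answer for this step is 58.8 kcal/mol, the calculated barrier 58.4 kcal/mol; they part by 0.4 kcal/mol: inside the margin.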